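Let us begin with what the forecaster could see: the structures, the bonds that change, the level and the medium. What it could not see is any number from the calculation. So we put the step on the board just as it had it: `CCO[C:5](/[CH:6]=[CH:3]/COC[CH:4]=[CH2:7])=[CH2:2]>>CCO[C:5]1=[CH:6][C@@H:3]2COC[C@@H:4]2[CH2:7][CH2:2]1`

As drawn, from left to right, this step is an intramolecular Diels-Alder reaction.

Now we read the drawing slowly. C2, C5, C6 and C3 make a chain of four carbons, and the ethoxy group sits on C5. C4 and C7 are the terminal alkene. Between C3 and C4 runs a tether of two methylene carbons and one oxygen. Two bonds form, C3-C4 and C2-C7. C6-C5 rises to a double bond, while C5-C2, C3-C6 and C4-C7 each drop to a single bond. The drawn product has a six-membered carbocycle fused to a five-membered ring that holds the oxygen.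

From here we follow the forecaster. It reasoned that the ethoxy group should make the diene electron-rich and put the largest density on C2. That alone would favour C2-C7. The forecaster argued that the short tether should hold C3 and C4 close together, and it expected the tether to matter more. The forecaster concluded that C3-C4 should be the shorter forming bond, and that C2-C7 should stay the longer one. An unactivated dienophile should push the barrier up, and the forecaster reasoned that the intramolecular link and the ethoxy group should pull it back down. The forecaster pictured a central transition state, midway between the open chain and the bicyclic product.

Now we turn to the calculation, and we start at the saddle point itself, which carries a single imaginary frequency of 505i cm-1. The path runs in one stage. The ring fusion at the saddle point is cis.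

We take the new bonds one at a time. Read from the product side, the calculation gives a C3-C4 distance of 1.55 Å at the product end of the path and then a C3-C4 distance of 2.28 Å at the transition state. The forecast of 2.15 Å for C3-C4 proved 0.13 Å too short, which counts as a hit. The same reading for the other new bond brings a C2-C7 distance of 1.53 Å at the product end of the path and then a C2-C7 distance of 2.19 Å at the transition state. The forecast of 2.35 Å for C2-C7 proved 0.16 Å too long. Side by side on the board, C3-C4 at the transition state, 2.28 Å, is longer than C2-C7, 2.19 Å. The forecast that C3-C4 would be the shorter forming bond does not hold.

Distances are one view of the saddle point, and bond orders give us another. The charges are IAO charges and the bond orders are of Wiberg's kind, in the IAO basis, at B3LYP-D3(BJ)/def2-SVP. Across the gaps we find a bond order of 0.32 for C3-C4 at the transition state and a bond order of 0.41 for C2-C7. Along the chain of four carbons the computed structure shows a bond order of 1.31 for C6-C5, a bond order of 1.51 for C3-C6 and a bond order of 1.41 for C5-C2. The terminal alkene stands at a bond order of 1.51 for C4-C7.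

How far along the path have we come at this point? C3-C4 has made 32% of its change in bond order, and C2-C7 has made 40% of its change in bond order. The two forming bonds have made 36% of their change in bond order on average. The blind forecast that the transition state would be central does not hold: this is an early transition state.

That leaves the energies, and for them we need a convention: here the level is ωB97M-V/def2-TZVP//B3LYP-D3(BJ)/def2-SVP in the gas phase, energies are told in free energy (low modes after Grimme, 1 M) and a barrier is measured from the minimum at the reactant end of the path, save where something else is named. The overall balance of the step comes out as a -34.6 kcal/mol reaction energy in free energy (low modes after Grimme, 1 M) between the minima at the two ends of the path at ωB97M-V/def2-TZVP//B3LYP-D3(BJ)/def2-SVP in the gas phase. For the climb to the saddle point, the calculation gives a 28.0 kcal/mol barrier in free energy (low modes after Grimme, 1 M) above the minimum at the reactant end of the path at ωB97M-V/def2-TZVP//B3LYP-D3(BJ)/def2-SVP in the gas phase. The blind forecast of 26.0 kcal/mol for the barrier in free energy (low modes after Grimme, 1 M) above the minimum at the reactant end of the path at ωB97M-V/def2-TZVP//B3LYP-D3(BJ)/def2-SVP in the gas phase proved 2.0 kcal/mol too low, which counts as a hit.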